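`[Pd+:3]<-1<-2(<-[P:1](C)(C)c3ccccc3[P:6]1(C)C)(<-[CH:5](C#N)=[CH2:4]2)[c:2]1cnc(NC(Nc2cc(cc(c2)F)C#N)=O)cc1`

You asked what really moves in this step, and the answer begins with what stays put. Both forms keep Pd3, the ligand chelating it through P1 and P6 with their benzene ring between them, the pyridine ring with its urea chain out to a phenyl ring bearing fluorine and a nitrile, and the nitrile on C5.

Here is the step: `[Pd+:3]<-1<-2(<-[P:1](C)(C)c3ccccc3[P:6]1(C)C)(<-[CH:5](C#N)=[CH2:4]2)[c:2]1cnc(NC(Nc2cc(cc(c2)F)C#N)=O)cc1>>[Pd+:3]<-1<-2([C@H:5](C#N)[CH2:4][c:2]13ccc(NC(Nc1cc(F)cc(c1)C#N)=O)nc3)<-[P:1](c1c(cccc1)[P:6]2(C)C)(C)C`.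

The source of both energies and geometries is a neural network potential named OrbMol v2.

Read the starting form atom by atom. Pd3 carries the pyridine carbon C2 and holds the alkene C4-C5 side-on, with C5 bearing the nitrile and C4 a bare methylene. The urea nitrogen sits on the ring carbon next to the ring nitrogen, well away from the metal along the ring. In the starting complex Pd3 carries bis(dimethylphosphino)benzene. The complex is a cation with one charge, computed without a counterion.

What happens here is the shift of an aryl carbon from cationic palladium to a bound alkene.

As drawn, C2-C4 forms, Pd3-C4 breaks, C4-C5 drops from a double to a single bond, Pd3-C5 turns from a dative into a single bond and Pd3-C2 loosens. In the end form C4 is bonded to C2 and to C5, while C5 carries hydrogen, the nitrile, C4 and Pd3. A new ring now runs through Pd3, C5, C4 and C2.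

The drawing leaves some matters open. Does C2 leave the metal altogether? C2 stays on Pd3 at the end in a looser hold, drawn as an arrow. Which ligand stands across from which carbon? At the start C2 stands across Pd3 from P6, at the end C5 from P1, and no rearranged form was calculated. Does the alkene have to turn before the step begins? At the start the alkene already lies in the plane of the other ligands, and the cost of turning it from an upright form is not counted.

Now follow the shape. How far has the new bond come at the top? At the top C2-C4 comes to 2.07 Å; it is 2.64 Å at the outset and 1.52 Å at the finish. C5-C4 stands at 1.42 Å at the top, against 1.36 Å at the outset and 1.53 Å at the finish. Does the metal let go of its carbons at the same moment? Pd3-C2 goes from 2.07 Å at the outset to 2.13 Å at the top. At the outset Pd3-C4 is 2.35 Å, at the top 2.33 Å, at the finish 2.71 Å. How does C5 settle onto the metal? Pd3-C5 goes from 2.15 Å at the top to 2.08 Å at the finish. At the outset the angle C2-Pd3-C5 is 107°, at the top 92°. And what do the phosphorus atoms do meanwhile? At the outset Pd3-P6 is 2.36 Å, at the top 2.29 Å, at the finish 2.24 Å. Pd3-P1 passes from 2.26 Å through 2.29 Å at the top to 2.35 Å.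

OrbMol v2 approximates ωB97M-V/def2-TZVPD, and a small network taught at that level on like steps corrected its electronic energies.

What, then, does the whole shift cost?

Gas-phase electronic energy is meant, measured from the starting form.

The step crosses a 5.1 kcal/mol barrier.

One starting conformer underlies the barrier.

Counted from the start, the final form is 26.8 kcal/mol lower. The finish then faces a barrier of 31.9 kcal/mol for the way back.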